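Of the bonds to be made and broken in the reaction as drawn, `[Cl:4][C:8][Cl:7].COC(=O)CC[C:5]#[CH:3]>>COC(=O)CC[C:5]1=[CH:3][C@@:8]1([Cl:4])[Cl:7]`, C8-C3 and C8-C5 are the ones made. As drawn, from left to right, this step is an addition of a singlet carbene to an alkyne (a cyclopropene forms).

Does any bond have to break? None does as drawn. The triple bond between C3 and C5 stays a bond between those two atoms, and C3-C5 drops to a double bond.

What is the molecule that brings C8? It is dichlorocarbene, `[Cl:4][C:8][Cl:7]`. C8 bears two chlorine atoms, Cl4 and Cl7, and nothing else, so it has two bonds as drawn and carries no formal charge. Neither chlorine leaves in this step.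

What is the other molecule? It is a terminal alkyne, `C#CCCC(=O)OC`, a chain with a triple bond at one end and a methyl ester at the other.

What stands at each of the two alkyne carbons? C3 is the chain end and bears one hydrogen atom. C5 bears the rest of the chain: two methylene groups in a row, then the carbonyl carbon of the ester group, whose second oxygen carries the methyl group. No bond of the methylene groups or of the ester group changes as drawn.

What is new in the product, `COC(=O)CC[C:5]1=[CH:3][C:8]1([Cl:4])[Cl:7]`? A three-membered ring of C3, C5 and C8 closes, with the double bond between C3 and C5 inside it. C8 is now a ring carbon bearing Cl4 and Cl7, C3 a ring carbon bearing its hydrogen, and C5 a ring carbon bearing the chain to the ester group.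

Both barriers are electronic energies in the gas phase, counted from the complex of the two partners, on geometries from B3LYP-D3(BJ)/def2-SVP. The two molecules first bind to a complex that lies 6.1 kcal/mol below them at B3LYP-D3(BJ)/def2-SVP; the saddle point lies above that complex and 4.8 kcal/mol below the separated molecules: hence the barriers here count from the complex. Keep basis-set superposition in mind: with a double-zeta basis, partners that sit close use each other's basis functions, so the complex and the saddle point both come out a few kcal/mol too low relative to the separated molecules.

Between B3LYP-D3(BJ)/def2-SVP and B3LYP-D3(BJ)/def2-TZVP this step's barrier moves by -0.3 kcal/mol: from 1.3 kcal/mol to 1.0 kcal/mol. For that change the class's median is +0.6 kcal/mol over 111 steps computed alike; eight of ten lie between 0.0 kcal/mol and +1.1 kcal/mol; this step lies under the lower end of that span. For a next step of this class computed alike: add the class's median to the barrier at B3LYP-D3(BJ)/def2-SVP and allow for 0.6 kcal/mol: in eight of ten or more of these steps the sum lay that near the barrier at B3LYP-D3(BJ)/def2-TZVP. For this step the sum did not come within the allowance: 1.9 kcal/mol, 0.9 kcal/mol from its barrier at B3LYP-D3(BJ)/def2-TZVP; without the median added the miss is 0.3 kcal/mol; this step is one of the 111 steps counted.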